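Notes to self, starting from the drawing, where the groups at the reacting atoms can be read straight off: `CC(=O)OC[C@@:6]1(C(F)(F)F)[CH2:7][C:1](=O)[O:3]1>>CC(=O)OC[C:6](C(F)(F)F)=[CH2:7].O=[C:1]=[O:3]`.

As drawn, from left to right, this step is a loss of carbon dioxide from a beta-lactone ([2+2] cycloreversion to an alkene).

C6 carries the trifluoromethyl group and a methylene that ends in the acetate ester, and its other two bonds go to the ring atoms O3 and C7. C6 is a stereocentre as drawn. C7 is a methylene with two hydrogens, bonded to C6 and C1. C1 is the carbonyl carbon of the lactone, with its exocyclic oxygen drawn double and O3 as its single-bonded partner. The reactant holds a four-membered ring of three carbons and one oxygen. On the product side stand two separate molecules. One is the alkene, its double bond between C6 and C7, with C7 as a methylene end. The other is carbon dioxide, built from C1, O3 and the carbonyl oxygen of the lactone. The C7-C1 bond breaks, and the C6-O3 bond breaks. C7-C6 rises to a double bond, and O3-C1 rises to a double bond.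

The geometries come from B3LYP-D3(BJ)/def2-SVP and stay the same at both levels; each reaction energy is taken between the separate, relaxed molecules of the two sides; the energies are electronic, in the gas phase. For this step the calculation gives a reaction energy of -8.1 kcal/mol at B3LYP-D3(BJ)/def2-SVP and of -8.4 kcal/mol at ωB97M-V/def2-TZVP: a shift of -0.3 kcal/mol. For this class (172 counted steps), the shift has a median of +1.2 kcal/mol, eight of ten from +0.3 kcal/mol to +1.7 kcal/mol; this step, one of those counted, lies under that span. Given a further step of the class, the estimate of the reaction energy at ωB97M-V/def2-TZVP is the value at B3LYP-D3(BJ)/def2-SVP plus 1.2 kcal/mol; the margin is 0.9 kcal/mol, as far as that span reaches from the median; that margin is on the change of level alone. This step by the rule: -8.1 kcal/mol plus 1.2 kcal/mol comes to -6.9 kcal/mol; the value computed at ωB97M-V/def2-TZVP is -8.4 kcal/mol, 1.5 kcal/mol away, outside the margin.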